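Five atoms make up the ring in which the bonds change, and the reaction as drawn names them: `C[C:2](C)=[S+:9][O-:3].CCOC[C:5]#[CH:1]>>CCOC[C:5]1=[CH:1][O:3][S:9][C:2]1(C)C`. From the sulfine `C[C:2](C)=[S+:9][O-:3]` come C2, S9 and O3, a chain of three atoms in which C2 carries two methyl groups. From `[CH:1]#[C:5]COCC` come C5 and C1, the two carbons of the triple bond; C5 carries the ethoxymethyl chain and C1 a hydrogen.

Which bonds must change? C2-C5 forms and O3-C1 forms, and these two new bonds close the ring of the product `CCOC[C:5]1=[CH:1][O:3][S:9][C:2]1(C)C`. C2-S9 drops to a single bond. C5-C1 is drawn as a double bond in the product. As drawn, from left to right, this step is a 1,3-dipolar cycloaddition of a sulfine (a thiocarbonyl oxide) to an alkyne.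

How high is the saddle point on the way from these two molecules to that ring? And what does the height become when the kind of energy, the method or the medium is exchanged? The saddle point stays the same throughout, while its height can be quoted in several ways.

The starting point needs fixing. The setting, unless another is named: electronic energy, ωB97M-V/def2-TZVP//B3LYP-D3(BJ)/def2-SVP, the gas phase, with a barrier measured from the separated molecules. Here the step has a 24.2 kcal/mol barrier in electronic energy above the separated molecules at ωB97M-V/def2-TZVP//B3LYP-D3(BJ)/def2-SVP in the gas phase.

What does the vibrational zero point do to that figure? With it included, the step has a 25.3 kcal/mol barrier in electronic energy with zero-point energy above the separated molecules at ωB97M-V/def2-TZVP//B3LYP-D3(BJ)/def2-SVP in the gas phase. On the geometries' own method, at B3LYP-D3(BJ)/def2-SVP in the gas phase, electronic energy with zero-point energy in place of electronic energy raises the barrier, counted from the separated molecules, by 1.1 kcal/mol.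

Where does the enthalpy put the step? The enthalpy of activation is the heat that must go in, at constant pressure, to bring the separated molecules to the saddle point. Its value is a 24.7 kcal/mol barrier in enthalpy above the separated molecules at ωB97M-V/def2-TZVP//B3LYP-D3(BJ)/def2-SVP in the gas phase. As a shift, at B3LYP-D3(BJ)/def2-SVP in the gas phase, enthalpy in place of electronic energy moves the barrier, counted from the separated molecules, by 0.5 kcal/mol: the two values count as about the same.

What about free energy? Two choices arise here, the treatment of the low modes and the standard state. The plain harmonic treatment brings a 38.3 kcal/mol barrier in free energy (harmonic, 1 atm) above the separated molecules at ωB97M-V/def2-TZVP//B3LYP-D3(BJ)/def2-SVP in the gas phase. At B3LYP-D3(BJ)/def2-SVP in the gas phase, free energy (harmonic, 1 atm) in place of electronic energy raises the barrier, counted from the separated molecules, by 14.1 kcal/mol.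

Treating the low modes after Grimme brings a 39.0 kcal/mol barrier in free energy (low modes after Grimme, 1 atm) above the separated molecules at ωB97M-V/def2-TZVP//B3LYP-D3(BJ)/def2-SVP in the gas phase. At B3LYP-D3(BJ)/def2-SVP in the gas phase, free energy (low modes after Grimme, 1 atm) in place of electronic energy raises the barrier, counted from the separated molecules, by 14.8 kcal/mol.

And the standard state? The harmonic treatment now brings a 36.4 kcal/mol barrier in free energy (harmonic, 1 M) above the separated molecules at ωB97M-V/def2-TZVP//B3LYP-D3(BJ)/def2-SVP in the gas phase. At B3LYP-D3(BJ)/def2-SVP in the gas phase, free energy (harmonic, 1 M) in place of electronic energy raises the barrier, counted from the separated molecules, by 12.2 kcal/mol. The Grimme treatment brings a 37.1 kcal/mol barrier in free energy (low modes after Grimme, 1 M) above the separated molecules at ωB97M-V/def2-TZVP//B3LYP-D3(BJ)/def2-SVP in the gas phase. At B3LYP-D3(BJ)/def2-SVP in the gas phase, free energy (low modes after Grimme, 1 M) in place of electronic energy raises the barrier, counted from the separated molecules, by 12.9 kcal/mol.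

Back to electronic energy: what happens when the structures stay and the method is exchanged? Going through the methods, level after level on the same structures (the saddle point and the minima on both sides, from B3LYP-D3(BJ)/def2-SVP), the barrier in electronic energy above the separated molecules in the gas phase reads 14.2 kcal/mol at B3LYP-D3(BJ)/def2-SVP, 18.9 kcal/mol at ωB97X-D/def2-SVP, 26.9 kcal/mol at ωB97X-D/def2-TZVP and 24.2 kcal/mol at ωB97M-V/def2-TZVP. Going from B3LYP-D3(BJ)/def2-SVP to ωB97X-D/def2-SVP//B3LYP-D3(BJ)/def2-SVP, in electronic energy in the gas phase, raises the barrier, counted from the separated molecules, by 4.7 kcal/mol. Going from B3LYP-D3(BJ)/def2-SVP to ωB97X-D/def2-TZVP//B3LYP-D3(BJ)/def2-SVP, in electronic energy in the gas phase, raises the barrier, counted from the separated molecules, by 12.7 kcal/mol.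

What does a surrounding continuum do? The barrier, counted from the separated molecules, rises by 1.6 kcal/mol on the way from the gas phase into a conductor-like polarizable continuum model of toluene, at B3LYP-D3(BJ)/def2-SVP, in electronic energy. The barrier, counted from the separated molecules, rises by 1.7 kcal/mol on the way from the gas phase into the SMD (solvation model based on density) continuum model of toluene, at B3LYP-D3(BJ)/def2-SVP, in electronic energy. The barrier, counted from the separated molecules, rises by 2.8 kcal/mol on the way from the gas phase into a conductor-like polarizable continuum model of acetonitrile, at B3LYP-D3(BJ)/def2-SVP, in electronic energy. The barrier, counted from the separated molecules, rises by 2.4 kcal/mol on the way from the gas phase into the SMD (solvation model based on density) continuum model of acetonitrile, at B3LYP-D3(BJ)/def2-SVP, in electronic energy.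

Where does the step lead, once the ring has closed? The path has a -51.8 kcal/mol reaction energy in electronic energy between the minima at the two ends of the path at B3LYP-D3(BJ)/def2-SVP in the gas phase. The step has a -42.6 kcal/mol reaction energy in electronic energy between the minima at the two ends of the path at ωB97M-V/def2-TZVP//B3LYP-D3(BJ)/def2-SVP in the gas phase.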